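Reaction `CC[C:8]#[N+:1][N-:3]C.CO/[CH:9]=[CH:6]/C>>CC[C:8]1=[N:1][N:3](C)[C@@H:9](OC)[C@@H:6]1C`: the bonds to make are C8-C6 and N3-C9, and on the breaking side C8-N1 goes from triple as drawn to double while C6-C9 drops to a single bond. As drawn, from left to right, this step is a 1,3-dipolar cycloaddition of a nitrile imine to an alkene. In the nitrile imine, C8 carries an ethyl group and is triple-bonded to N1, which bears the formal plus charge. N3, bonded to N1, bears the formal minus charge and a methyl group. In the alkene, C9 carries a methoxy group and one hydrogen, C6 carries a methyl group and one hydrogen, and the methoxy and methyl groups are drawn trans across C6-C9. The product holds a five-membered ring of C8, N1, N3, C9 and C6, with no formal charges. The methoxy-bearing carbon ends up on the methyl-bearing nitrogen, and the methyl-bearing carbon on the ethyl-bearing carbon. C9 and C6 are both drawn as stereocentres, each keeping its hydrogen. All barriers rest on electronic energies from B3LYP-D3(BJ)/def2-SVP; a barrier is counted from the separated molecules; the structures are the gas-phase ones throughout, and a solvent model is laid on them in single-point calculations. This step's barrier stands at 4.9 kcal/mol in the gas phase and at 6.6 kcal/mol in a conductor-like polarizable continuum model of acetonitrile, and the shift is +1.7 kcal/mol. In the class as counted, 217 steps, this change of medium moves the barrier by +2.2 kcal/mol in the median; +1.4 kcal/mol to +3.0 kcal/mol covers eight of ten steps; this step belongs to those counted and lies within that span. With a further step of the class in view, add 2.2 kcal/mol to its barrier in the gas phase to estimate the one in the conductor-like model of acetonitrile, in most cases within 0.8 kcal/mol (so far does the span reach from its median); no error of a continuum model is in that margin, only the spread of the shift. Worked through for this step, 4.9 kcal/mol plus 2.2 kcal/mol equals 7.1 kcal/mol, beside 6.6 kcal/mol computed in the conductor-like model of acetonitrile, a distance of 0.5 kcal/mol, inside the margin; without the 2.2 kcal/mol of the rule the gap is 1.7 kcal/mol.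

How often such an estimate holds was counted on some computed cases of the class; for further cases it may hold less often.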